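What comes off this molecule, and which bonds change on the way to the arene?

Start with the groups in the drawing, `C[C:4]1=[C:6](C#N)[C@@H:10]2[CH:3]=[CH:7][C@@:9]1(C#N)[CH2:11][CH2:8]2>>C[c:4]1[c:9](C#N)[cH:7][cH:3][cH:10][c:6]1C#N.[CH2:8]=[CH2:11]`: the bridgehead C9 carries a cyano group and the bridgehead C10 a hydrogen, while C4, bonded to C9, carries a methyl group and C6, bonded to C10, a cyano group.

The step drawn here, read from left to right, is a retro-Diels-Alder loss of an alkene from a bicyclooctadiene to an arene.

In the reactant, three bridges join C9 and C10: C4 and C6 with a double bond between them, C7 and C3 with a double bond between them, and C11 and C8 with a single bond between them. Two bonds break, C9-C11 and C10-C8, and that saturated bridge leaves as ethylene, `[CH2:8]=[CH2:11]`, in which C8-C11 rises to a double bond. The other product, `C[c:4]1[c:9](C#N)[cH:7][cH:3][cH:10][c:6]1C#N`, has a benzene ring built from C4, C9, C7, C3, C10 and C6. C9-C7, C9-C4, C3-C10 and C10-C6 gain double-bond character, and C7-C3 and C6-C4, drawn double in the reactant, become ring bonds of the arene. In that ring, the methyl-bearing C4 stands between the two cyano-bearing carbons, C9 and C6.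

Nothing was optimised in a solvent model: the gas-phase geometries are kept, and the energy in such a model is computed on them as they are; every barrier is taken from the reactant at its lowest located minimum; the level is B3LYP-D3(BJ)/def2-SVP throughout, and the kind of energy is electronic.

This step's barrier stands at 27.9 kcal/mol in the gas phase and at 27.5 kcal/mol in a conductor-like polarizable continuum model of acetonitrile: the change of medium shifts the barrier by -0.4 kcal/mol.

With 158 steps of this class counted, the shifts centre on a median of -0.7 kcal/mol, with eight of ten inside -1.2 kcal/mol to -0.1 kcal/mol; this step, itself counted, lies within that span.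

When a further step of the class is taken up, the barrier in the gas phase less 0.7 kcal/mol serves as the estimate of the one in the conductor-like model of acetonitrile; the margin that goes with the estimate is 0.6 kcal/mol (so far does the span reach from its median); the margin speaks of the shift alone and leaves open whether the continuum model is right; more than half of the median shift is margin here (0.6 kcal/mol of 0.7 kcal/mol): the direction carries to a further step, the size much less so.

For the step at hand, 27.9 kcal/mol less 0.7 kcal/mol gives 27.2 kcal/mol; the calculation in the conductor-like model of acetonitrile gives 27.5 kcal/mol, and that leaves 0.3 kcal/mol, inside the margin; without the 0.7 kcal/mol of the rule the gap is 0.4 kcal/mol. On the same geometries the more reliable ωB97M-V/def2-TZVP gives this step a gas-phase barrier of 35.4 kcal/mol.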